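`CS[C:5](=[S:4])[O:9][c:3]1cccc(-c2ccc(Br)cc2)c1`

Let us look at what sits on and beside the reacting atoms. C5 carries a methylsulfanyl group, a double bond to S4 and a single bond to O9. O9 is joined in turn to C3 of an aryl ring, and that ring bears a para-bromophenyl group meta to C3. Here is the step as drawn: `CS[C:5](=[S:4])[O:9][c:3]1cccc(-c2ccc(Br)cc2)c1>>CS[C:5]([S:4][c:3]1cccc(-c2ccc(Br)cc2)c1)=[O:9]`. As drawn, from left to right, this step is a 1,3 shift of an aryl group from oxygen to sulfur in O-aryl thiono compounds. Reading across the arrow, the C3-O9 bond breaks and the C3-S4 bond forms. In the same step O9-C5 rises to a double bond and C5-S4 drops to a single bond. The methylsulfanyl group stays on C5, and the bromophenyl ring stays on its aryl partner.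

Two questions go on our board. How high is the saddle point of this shift, and how does that height read as we move from one kind of energy to the next? And where does the step end, measured from its start?

Let us fix the convention: what follows is electronic energy at ωB97M-V/def2-TZVP on geometries from B3LYP-D3(BJ)/def2-SVP in the gas phase, with each barrier counted from the reactant at its lowest located minimum, wherever nothing else is named. For this saddle point the calculation gives a barrier of 41.6 kcal/mol above the reactant at its lowest located minimum, in electronic energy at ωB97M-V/def2-TZVP//B3LYP-D3(BJ)/def2-SVP in the gas phase.

Now we walk through the kinds of energy. Zero-point energy is the vibrational energy that a molecule retains in its lowest vibrational state. Putting that term in at both ends of the climb, we write a barrier of 39.9 kcal/mol above the reactant at its lowest located minimum, in electronic energy with zero-point energy at ωB97M-V/def2-TZVP//B3LYP-D3(BJ)/def2-SVP in the gas phase. The correction can also be stated on its own: going from electronic energy to electronic energy with zero-point energy at B3LYP-D3(BJ)/def2-SVP in the gas phase lowers the barrier, counted from the reactant at its lowest located minimum, by 1.7 kcal/mol. Going on to enthalpy, we arrive at a barrier of 39.8 kcal/mol above the reactant at its lowest located minimum, in enthalpy at ωB97M-V/def2-TZVP//B3LYP-D3(BJ)/def2-SVP in the gas phase. Next on the board comes a barrier of 40.4 kcal/mol above the reactant at its lowest located minimum, in free energy (harmonic, 1 atm) at ωB97M-V/def2-TZVP//B3LYP-D3(BJ)/def2-SVP in the gas phase. The low modes can be handled another way, and that treatment brings us to a barrier of 40.0 kcal/mol above the reactant at its lowest located minimum, in free energy (low modes after Grimme, 1 atm) at ωB97M-V/def2-TZVP//B3LYP-D3(BJ)/def2-SVP in the gas phase.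

Then there is the standard state. Switching it for the harmonic treatment, we have a barrier of 40.4 kcal/mol above the reactant at its lowest located minimum, in free energy (harmonic, 1 M) at ωB97M-V/def2-TZVP//B3LYP-D3(BJ)/def2-SVP in the gas phase. For the low-mode treatment the same switch gives us a barrier of 40.0 kcal/mol above the reactant at its lowest located minimum, in free energy (low modes after Grimme, 1 M) at ωB97M-V/def2-TZVP//B3LYP-D3(BJ)/def2-SVP in the gas phase.

Now to where the step leads. The step has a reaction energy of -15.1 kcal/mol between the minima at the two ends of the path, in electronic energy at ωB97M-V/def2-TZVP//B3LYP-D3(BJ)/def2-SVP in the gas phase. The calculation also finds a reaction energy of -13.9 kcal/mol between the minima at the two ends of the path, in electronic energy at B3LYP-D3(BJ)/def2-SVP in the gas phase.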